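Reading this as someone who makes molecules, I start at the reactant end, with the two partners as drawn and every bond still in place. On one side stands ketene, `[CH2:1]=[C:2]=O`: a methylene end, C1, double-bonded to C2, and C2 double-bonded to its oxygen. On the other stands an aldehyde with a tert-butyl ether in its side chain, `CC(C)(C)OC[CH:4]=[O:6]`. In it, C4 is the aldehyde carbon, bearing one hydrogen and the methylene that leads to the ether oxygen, and O6 is the aldehyde oxygen.

The product is `CC(C)(C)OC[C@H:4]1[CH2:1][C:2](=O)[O:6]1`, a four-membered lactone. Its ring runs through C4, C1, C2 and O6. The oxygen on C2 stays there and ends up as the carbonyl oxygen of the lactone. The two hydrogens on C1 stay on it, which gives the ring its methylene. C4 keeps its hydrogen and its side chain and is drawn as a stereocentre in the product.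

Setting the drawings side by side, two new bonds are needed. C1-C4 forms, joining the methylene end to the aldehyde carbon. C2-O6 forms, joining the central carbon of ketene to the aldehyde oxygen. C1-C2 drops to a single bond, and C4-O6 drops to a single bond. The tert-butyl ether side chain carries none of the bonds that change.

The drawings leave three things open for anyone planning this reaction. How high is the climb? Where along the path does the transition state lie? And do the two new bonds form together or one after the other?

To follow the path I need two conventions. For the heights, energies are given in electronic energy at B3LYP-D3(BJ)/def2-SVP in the gas phase, unless something else is named, and a barrier is counted from the complex of the two partners. For the bonds, the bond orders are of Wiberg's kind, in the IAO basis.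

Look now at the two gaps between atoms that the ring needs, C1-C4 and C2-O6, and at the energy beside them. 25% into the stretch of the path in which the bonds change, the electronic energy at B3LYP-D3(BJ)/def2-SVP in the gas phase stands at 22.8 kcal/mol above the complex of the two partners; C1-C4 is 2.51 Å long (bond order 0.12), C2-O6 is 1.91 Å long (0.27).

Next comes the top of the climb. For its height the calculation gives a barrier of 28.2 kcal/mol in electronic energy above the complex of the two partners at B3LYP-D3(BJ)/def2-SVP in the gas phase. Beside it stands a barrier of 30.5 kcal/mol in electronic energy above the complex of the two partners at ωB97M-V/def2-TZVP//B3LYP-D3(BJ)/def2-SVP in the gas phase.

Where does that top lie between the two ends of the path? The transition state comes at 45% of the stretch of the path in which the bonds change. Judged by how far the bond changes have come, the transition state is central.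

That leaves the timing of the two new bonds. Along the path the bonds change in one stage. C1-C4 reaches half of its change at 53% of the stretch of the path in which the bonds change, and C2-O6 reaches half of its change at 44% of that stretch.

The last thing to look at is the ring near the product end of the path, with the same two distances and the energy. 96% into the stretch of the path in which the bonds change, the electronic energy at B3LYP-D3(BJ)/def2-SVP in the gas phase stands at 6.1 kcal/mol below the complex of the two partners; C1-C4 is 1.68 Å long (bond order 0.94), C2-O6 is 1.39 Å long (0.97).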